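`COc1ccc([N+:7]([CH-:2][C:5](C)=[CH2:9])=[CH2:4])cc1>>COc1ccc([N:7]2[CH:2]=[C:5](C)[CH2:9][CH2:4]2)cc1`

`C[C:5](=[CH2:9])[CH-:2][N+:7](c1ccc([N+](=O)[O-])cc1)=[CH2:4]>>C[C:5]1=[CH:2][N:7](c2ccc([N+](=O)[O-])cc2)[CH2:4][CH2:9]1`

As drawn, from left to right, either reaction is a 1,5-electrocyclisation of a C-vinyl azomethine ylide.

The one change between the two structures is the group on N7: a 4-methoxyphenyl group in the 4-methoxyphenyl member, a 4-nitrophenyl group in the 4-nitrophenyl member. Everything else in the two reactants is drawn alike. Each holds an open chain of five atoms, running C4, N7, C2, C5, C9. N7 carries a formal plus charge and a double bond to the methylene carbon C4. C2, bonded to N7, carries the formal minus charge and one hydrogen. C5 bears a methyl group, a single bond to C2 and a double bond to the methylene end C9.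

In both members C4-C9 forms, joining the two ends of the chain, and no bond breaks as drawn. In the same step N7-C4 drops to a single bond, C5-C9 drops to a single bond, and C2-C5 rises to a double bond. The changed group sits directly on N7, an atom next to C4, one end of the new bond. N7 itself takes no new bond. The methoxy or nitro group stands on the ring carbon across from the one attached to N7, outside the chain of reacting atoms.

Each product is a neutral ring of five atoms, one nitrogen and four carbons, with one carbon-carbon double bond that bears a methyl group. The substituted phenyl group stays on the ring nitrogen.

For either member a barrier is the height above the reactant at its lowest located minimum; the kind of energy and the level stay the same throughout: electronic energy, at B3LYP-D3(BJ)/def2-SVP; one set of geometries, from the gas phase, serves both media; which barrier is the lower is said only for gaps over 1.0 kcal/mol.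

In the gas phase the calculation gives 8.4 kcal/mol for the 4-methoxyphenyl member and 7.2 kcal/mol for the 4-nitrophenyl member: the two lie 1.2 kcal/mol apart, and the 4-nitrophenyl member has the lower barrier.

For the 4-methoxyphenyl member the barrier in a conductor-like polarizable continuum model of acetonitrile is 8.5 kcal/mol, for the 4-nitrophenyl member it is 7.1 kcal/mol; the 4-nitrophenyl member's is the lower by 1.4 kcal/mol.

Between the gas phase and the conductor-like model of acetonitrile the two barriers move by +0.1 kcal/mol (the 4-methoxyphenyl member) and -0.1 kcal/mol (the 4-nitrophenyl member); with its sign, as the 4-nitrophenyl member's barrier less the 4-methoxyphenyl member's, the gap reads -1.2 kcal/mol and then -1.4 kcal/mol: a move of 0.2 kcal/mol.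

Over 141 counted pairs, made of 99 reactions of this class, 0.3 kcal/mol is the median size of a barrier's move and 0.3 kcal/mol that of a gap's; eight of ten gaps move by 0.9 kcal/mol or less; among the 72 pairs with a called gap in the gas phase the order is the same in the conductor-like model of acetonitrile for 54, the other way round for none and too close to call for 18; this pair is among those counted.

Where a further pair of the class comes in, the gap in the conductor-like model of acetonitrile is usually found within 0.9 kcal/mol of the gap in the gas phase; a barrier by itself moves by 0.3 kcal/mol in the median, no further than a gap (0.3 kcal/mol); what is counted is what the change of medium does to a pair's gap, not the error of the continuum model.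

With 0.2 kcal/mol, the move of this pair's gap lies within the allowance of 0.9 kcal/mol; the pair's order holds: the 4-nitrophenyl member has the lower barrier in the gas phase and in the conductor-like model of acetonitrile.

How often such an estimate holds was counted on some computed cases of the class; for further cases it may hold less often.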